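Which bonds have to be made and broken in `C/[N:3]=[CH:1]/[CH:6]=[C:4](/C(F)(F)F)[O:8][SiH:9](C)C>>C[N:3](/[CH:1]=[CH:6]\[C:4](C(F)(F)F)=[O:8])[SiH:9](C)C`? N3-Si9 has to form and O8-Si9 has to break. As drawn, from left to right, this step is a 1,5-shift of a silyl group from oxygen to nitrogen. What are you looking at on the left? Read along the chain from nitrogen to oxygen. N3 carries a methyl group and is double-bonded to C1; C1 bears one hydrogen and is singly bonded to C6; C6 bears one hydrogen and is double-bonded to C4; C4 carries the trifluoromethyl group and O8. You have an imine at one end and a silyl enol ether at the other. What sits on the silicon? Si9 carries one hydrogen and two methyl groups. And what is new on the right? N3-Si9 is the new bond, and N3 now bears the methyl group, the silyl group and C1, all through single bonds. N3-C1 drops to a single bond, C1-C6 rises to a double bond, C6-C4 drops to a single bond, and C4-O8 rises to a double bond. O8 is now the oxygen of a trifluoromethyl ketone. The geometries come from B3LYP-D3(BJ)/def2-SVP; the barriers, electronic energies in the gas phase, count from the reactant at its lowest located minimum. 6.2 kcal/mol at B3LYP/def2-SVP, 4.6 kcal/mol at B3LYP-D3(BJ)/def2-SVP: this step's barrier moves by -1.6 kcal/mol between the two. In its class 38 steps are computed alike, median move -1.7 kcal/mol; eight of ten moves range from -4.1 kcal/mol to -1.0 kcal/mol: this step lies inside that span. The class's median move, -1.7 kcal/mol, is smaller than the allowance, so it is the allowance that counts; the B3LYP-D3(BJ)/def2-SVP barrier of a next step computed alike is estimated from its B3LYP/def2-SVP barrier by adding the class's median, and 2.4 kcal/mol is the allowance: for eight of ten or more of the counted steps the allowance was enough. Before anything is added, this step's two barriers stand 1.6 kcal/mol apart; with the median added the sum reads 4.5 kcal/mol and misses by 0.1 kcal/mol: within the allowance. The 38 steps counted include this step.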